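The oxazol-2-yl member: `CC[CH:9]=[N+:4]=[N-:1].c1coc([C:5]#[CH:7])n1>>CC[C@@H:9]1[N:4]=[N:1][CH:7]=[C:5]1c1ncco1`. The difluoromethyl member: `CC[CH:9]=[N+:4]=[N-:1].FC(F)[C:5]#[CH:7]>>CC[C@H:9]1[N:4]=[N:1][CH:7]=[C:5]1C(F)F`.

The pair shown is made of two reactions of a single class: from left to right as drawn, a 1,3-dipolar cycloaddition of a diazo compound to an alkyne each time.

Both the oxazol-2-yl member and the difluoromethyl member have the same diazo compound on the left-hand side: C9 carries an ethyl group and one hydrogen and is double-bonded to N4, which is double-bonded to N1, with a positive formal charge on N4 and a negative one on N1. The other molecule on the left-hand side of each is a terminal alkyne, with a triple bond between C5 and C7 and a hydrogen on C7. The right-hand side of each is one molecule with a five-membered ring of C9, N4, N1, C7 and C5. Two bonds form in both reactions, C9-C5 and N1-C7. The C9-N4 double bond is gone: C9-N4 drops to a single bond. The C5-C7 triple bond is gone as well, and a double bond joins these two atoms on the right-hand side. The formal charges on N4 and N1 are gone too. The one group that is changed sits on C5. In the oxazol-2-yl member it is an oxazole ring bonded through its carbon between oxygen and nitrogen; in the difluoromethyl member it is a carbon with two fluorines and one hydrogen. On each side of both reactions this group is bonded directly to C5, an atom whose bonds change.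

Reaction energies are ranked with their signs, the more negative being the lower, and not ranked at 1.0 kcal/mol or less apart; neither the kind of energy nor the level changes: each number is an electronic reaction energy at B3LYP-D3(BJ)/def2-SVP; structures are not part of the comparison: reactants and products are the gas-phase ones in both media; a reaction energy is, for both members, the difference between the separate, relaxed molecules of the two sides, left-hand side subtracted from right-hand side.

Taken in the gas phase, the reaction energy is -63.3 kcal/mol in the oxazol-2-yl member's case and -62.2 kcal/mol in the difluoromethyl member's; the two differ by 1.1 kcal/mol, with the oxazol-2-yl member the lower.

The oxazol-2-yl member has a reaction energy of -63.3 kcal/mol in a conductor-like polarizable continuum model of toluene, the difluoromethyl member one of -62.6 kcal/mol; neither is named as the lower, since 0.7 kcal/mol is too close to call.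

Run the difluoromethyl member's reaction forwards and the oxazol-2-yl member's backwards, on paper: the energy of that exchange is the difluoromethyl member's reaction energy less the oxazol-2-yl member's.

As the medium changes, the oxazol-2-yl member's reaction energy shifts by 0.0 kcal/mol, the difluoromethyl member's by -0.4 kcal/mol; that takes the difference from +1.1 kcal/mol to +0.7 kcal/mol: a change of 0.4 kcal/mol.

In this class, where 329 pairs of 315 reactions are counted, by size, reaction energies shift by 0.5 kcal/mol in the median and differences change by 0.3 kcal/mol; eight in ten differences change by no more than 0.8 kcal/mol; a lower member can be named in the gas phase in 261 pairs: in the conductor-like model of toluene the same member is lower in 241, the other in none, and the call is too close in 20; that count includes this pair.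

For one more pair from the class, the difference in the conductor-like model of toluene can be put equal to the one in the gas phase, a rule that is off by 0.8 kcal/mol or less eight times out of ten; in 241 of the 261 ranked pairs the lower member stays the same; one reaction energy alone shifts by 0.5 kcal/mol in the median, more than the 0.3 kcal/mol of a difference but short of double; the 0.8 kcal/mol reflects how the differences scatter, not how accurate the continuum model is.

Carried over unchanged, this pair's difference would be off by 0.4 kcal/mol, within the 0.8 kcal/mol allowed; and a ranking is possible in the gas phase (the oxazol-2-yl member lower) but not in the conductor-like model of toluene.

How often such an estimate holds was counted on some computed cases of the class; for further cases it may hold less often.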